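How much does the barrier of this step depend on the kind of calculation, and what do I allow for on the next one of its class?

Take the drawing first, and the groups on the reacting atoms: `C[Se@:3](=[O:5])[C:6](C)(CC(F)F)[CH3:1]>>C[Se:3][OH:5].C[C:6](CC(F)F)=[CH2:1]`. The step drawn here, read from left to right, is a selenoxide syn elimination. In the reactant, `C[Se@:3](=[O:5])[C:6](C)([CH3:1])CC(F)F`, Se3 carries a methyl group, a double bond to O5 and a single bond to C6, and it is drawn as a stereocentre. C6 is a quaternary carbon: its neighbours are Se3, a methyl group, C1 and a methylene group leading to a carbon with two fluorines. C1 is itself a methyl carbon, and one of its hydrogens is H1. In this step, H1-C1 breaks and H1-O5 forms, so O5 takes H1 from C1. C6-Se3 breaks in the same step. C1-C6 rises to a double bond, and Se3-O5 drops to a single bond. One product, `C[Se:3][OH:5]`, has Se3 bearing its methyl group and O5, which now carries the former H1. The other, `[CH2:1]=[C:6](C)CC(F)F`, is an alkene with C1 as its methylene end and C6 bearing the methyl and difluoroethyl groups.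

On geometries from B3LYP-D3(BJ)/def2-SVP throughout: electronic energies in the gas phase, with barriers from the reactant at its lowest located minimum. At M06-2X/def2-TZVP this step's barrier is 24.2 kcal/mol, at ωB97M-V/def2-TZVP 24.9 kcal/mol: a move by +0.7 kcal/mol. The median move among 151 steps of its class computed alike is +0.7 kcal/mol; eight of ten moves range from +0.4 kcal/mol to +1.1 kcal/mol: this step lies inside that span. For a next step computed alike expect the barrier at ωB97M-V/def2-TZVP within 0.4 kcal/mol of its barrier at M06-2X/def2-TZVP plus the class's median: it held in eight of ten or more of these steps. This step's own barriers, 24.2 kcal/mol at M06-2X/def2-TZVP and 24.9 kcal/mol at ωB97M-V/def2-TZVP, differ by 0.7 kcal/mol; the median puts the sum at 24.9 kcal/mol, a distance of 0.0 kcal/mol: within the allowance. This step does not belong to the 151 steps counted.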